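A: The forecaster's first thought was that two hydrogens should travel in one cyclic event. Here is the starting material, `[H]/[N:1]=[C:6](\N(C)O)[CH:3](C)[NH2:9]`, and here is what it becomes, `[H]/[N:9]=[C:3](\C)[CH:6](N(C)O)[NH2:1]`.

B: Read the bonds for me, from the drawing alone.

A: H3 sits on C3, the carbon that also carries the methyl group and the amino nitrogen N9. C3-H3 breaks and C6-H3 forms. C6 is the neighbouring carbon, which bears the imine nitrogen N1 and the nitrogen with the methyl and hydroxyl groups. The other hydrogen, H9, starts on N9. N9-H9 breaks and N1-H9 forms. In the drawn structures C3-N9 rises to a double bond, and C6-N1 drops to a single bond.

B: And the ring?

A: N9, C3, C6 and N1 with the two moving hydrogens make six atoms. The forecaster reasoned that such a ring would let the two transfers be coupled in a single transition state.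

B: What did that imply for the cost, in its view?

A: The forecaster thought that a hydrogen shift between adjacent carbons would be intrinsically expensive, since H3 would have to bridge C3 and C6 in a tight three-centre arrangement. It reasoned that the coupled move of H9 between the nitrogens should relieve part of that cost. It also expected the nitrogen lone pairs to ease the positive character near the shifting hydrogen, which should bring the barrier down somewhat.

B: And the geometry?

A: The forecaster pictured both hydrogens caught midway at once. For C6-H3 it expected the stretched length of a bridging hydrogen. For N9-H9 it expected a clearly elongated bond. The forecaster argued that the cyclic coupling would keep the arrangement symmetric, so the saddle point was expected to be central.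

B: Now the calculation. Where do the four distances stand?

A: The saddle point shows C6-H3 at 1.29 Å and N1-H9 at 1.84 Å and C3-H3 at 1.65 Å and N9-H9 at 1.05 Å at the transition state. For reference, the calculation gives C3-H3 at 1.12 Å at the reactant end of the path and N9-H9 at 1.02 Å.

B: Distances are one scale. What about bond orders?

A: A word on definitions: the charges are IAO charges and the bond orders are of Wiberg's kind, in the IAO basis, at B3LYP-D3(BJ)/def2-SVP. On the carbon side, C3-H3 stands at 74% of its change in bond order at the transition state, and C6-H3 stands at 59% of its change in bond order. On the nitrogen side, N9-H9 stands at 14% of its change in bond order, and N1-H9 stands at 11% of its change in bond order.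

B: How do the two transfers compare, then?

A: At the saddle point, the bond order of C3-H3 at the transition state, 0.24, is smaller than that of N9-H9, 0.77. For the forming pair, the bond order of N1-H9 at the transition state, 0.12, is smaller than that of C6-H3, 0.54. As for the sequence, along the path C3-H3 changes before N9-H9, and along the path N1-H9 lags behind C6-H3. The two bonds to H9 belong with each other: along the path N9-H9 and N1-H9 change together.

B: Is there a pause between the hydrogens?

A: Along the path the bonds change in one stage. Over the whole set, on average the four forming and breaking bonds stand at 39% of their change in bond order at the transition state.

B: Do the charges show where the electrons are while H9 waits?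

A: The calculation gives -0.49 e on N1 at the reactant end of the path and 0.01 e on C3. At the saddle point it gives -0.70 e on N1 at the transition state and 0.20 e on C3. The two heavy-atom bonds of the ring show a C3-N9 bond order of 1.45 and a C6-N1 bond order of 1.41.

B: Then the energy. On what footing?

A: For the energies, the level is ωB97M-V/def2-TZVP//B3LYP-D3(BJ)/def2-SVP in the gas phase and the energies are given in electronic energy, unless something else is named; a barrier is counted from the minimum at the reactant end of the path. The calculation gives a barrier of 50.9 kcal/mol in electronic energy above the minimum at the reactant end of the path at ωB97M-V/def2-TZVP//B3LYP-D3(BJ)/def2-SVP in the gas phase. For the whole step it gives a reaction energy of -3.7 kcal/mol in electronic energy between the minima at the two ends of the path at ωB97M-V/def2-TZVP//B3LYP-D3(BJ)/def2-SVP in the gas phase.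

B: Go through the items one at a time. The height?

A: On the barrier: the blind forecast of 45.0 kcal/mol for the barrier in electronic energy above the minimum at the reactant end of the path at ωB97M-V/def2-TZVP//B3LYP-D3(BJ)/def2-SVP in the gas phase came out 5.9 kcal/mol too low.

B: The bond to the arriving hydrogen?

A: On C6-H3: the blind forecast of 1.40 Å for C6-H3 at the transition state came out 0.11 Å too long, which counts as a hit.

B: The bond from the amino nitrogen?

A: On N9-H9: the forecast of 1.30 Å for N9-H9 came out 0.25 Å too long.

B: And the place of the saddle point on the path?

A: On the position: the blind forecast that the transition state would be central does not hold: the saddle point is early.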